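`[CH2:5]=[N+:9]=[N-:7].c1cncc(C[C:1]#[CH:2])c1`

The ring of atoms is where I start. Five atoms belong to it: C5, N9, N7, C1 and C2. I write the step down and read it from there. The reaction as drawn is `[CH2:5]=[N+:9]=[N-:7].c1cncc(C[C:1]#[CH:2])c1>>c1cncc(C[C:1]2=[CH:2][CH2:5][N:9]=[N:7]2)c1`. The step drawn here, read from left to right, is a 1,3-dipolar cycloaddition of a diazo compound to an alkyne.

Now the left side. C5 is the carbon of the diazo compound, and it carries two hydrogens. N9 is the central nitrogen, with the formal plus charge. N7 is the terminal nitrogen, with the formal minus charge. That gives me a chain of three atoms, C5, N9 and N7, with C5 and N7 as its two ends. C1 and C2 are the two carbons of the triple bond. C2 carries a hydrogen. C1 carries a methylene group, and that group leads to the pyridine ring. The pyridine ring stands outside the five atoms and is drawn alike on both sides.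

Now the right side. C5 is joined to C2, and N7 is joined to C1. I settle that at once: C5-C2 forms and N7-C1 forms. Those two links close the ring, so I can walk round it as C1, C2, C5, N9, N7 and back to C1. C5-N9 drops to a single bond. C2-C1 is drawn triple on the left and double on the right. The formal charges are gone on the right. No bond is drawn as broken.

That is all the drawing gives me. I fix my terms for the path. What follows is electronic energy at B3LYP-D3(BJ)/def2-SVP in the gas phase, with each barrier counted from the complex of the two partners, wherever nothing else is named. By bond order is meant the Wiberg bond order in the IAO basis.

I follow the path from the reactant end. I look at the pair C5 and C2 and at the pair N7 and C1. 1% of the way along the stretch of the path in which the bonds change, the electronic energy at B3LYP-D3(BJ)/def2-SVP in the gas phase lies 9.3 kcal/mol above the complex of the two partners; C5-C2 measures 2.61 Å (bond order 0.07), N7-C1 measures 2.63 Å (0.05).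

Where does the transition state lie? The transition state comes at 29% of the stretch of the path in which the bonds change.

How high does it stand? The saddle point carries a barrier of 16.5 kcal/mol at B3LYP-D3(BJ)/def2-SVP in the gas phase, in electronic energy, above the complex of the two partners. Beside it stands a barrier of 18.9 kcal/mol at ωB97M-V/def2-TZVP//B3LYP-D3(BJ)/def2-SVP in the gas phase, in electronic energy, above the complex of the two partners. The path has a single stage.

How far have the two forming bonds come at the transition state? Early or late is judged here by the bond orders: on average the two forming bonds have come 26% of their way at the transition state (early under 40%, late over 60%), which makes it early; the place on the way, in per cent of the stretch, is a second measure.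

Next I return to C5-C2 and N7-C1. 49% of the way along the stretch of the path in which the bonds change, the electronic energy at B3LYP-D3(BJ)/def2-SVP in the gas phase lies 8.1 kcal/mol above the complex of the two partners; C5-C2 measures 1.95 Å (bond order 0.66), N7-C1 measures 2.19 Å (0.48).

The point at 49% of that stretch is not the path's end: its energy stands 61.0 kcal/mol above the minimum at the product end of the path. The step carries a -52.9 kcal/mol reaction energy at B3LYP-D3(BJ)/def2-SVP in the gas phase, in electronic energy, between the minima at the two ends of the path.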